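Question: for the addition of `[O:1]=[C:5](O)O` to `[N:7]#[C:2]N`, what does the barrier come to at each level applied to the optimised structures?

The bonds change within a ring of four reacting atoms at the saddle point: C5, O1, N7 and C2. The labelled reaction is `O[C:5](O)=[O:1].N[C:2]#[N:7]>>N[C:2]1=[N:7][O:1][C:5]1(O)O`. In `O[C:5](O)=[O:1]`, C5 carries two hydroxyl groups and is doubly bonded to O1. In `N[C:2]#[N:7]`, C2 carries the amino group and is triply bonded to N7. Two bonds form: C5-C2 is a new bond between the two carbon atoms, and O1-N7 is a new bond between oxygen and nitrogen. Within the partners, C5-O1 drops to a single bond, while the triple bond of the cyano group is drawn as a double bond in `N[C:2]1=[N:7][O:1][C:5]1(O)O`. The product keeps both hydroxyl groups on C5 and the amino group on C2.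

How high is the saddle point above the two molecules, and how does the number differ when other levels are applied to the same structures? An energy needs its convention stated: the level is B3LYP-D3(BJ)/def2-SVP in the gas phase and the energies are given in electronic energy, unless something else is named; a barrier is counted from the separated molecules. For the geometry's own level the calculation finds a barrier in electronic energy above the separated molecules at B3LYP-D3(BJ)/def2-SVP in the gas phase that comes to 86.6 kcal/mol.

The closest relative by name comes next, and it yields a barrier in electronic energy above the separated molecules at B3LYP/def2-SVP//B3LYP-D3(BJ)/def2-SVP in the gas phase that comes to 90.5 kcal/mol. Against the starting value, in electronic energy in the gas phase, the change from B3LYP-D3(BJ)/def2-SVP to B3LYP/def2-SVP//B3LYP-D3(BJ)/def2-SVP raises the barrier, counted from the separated molecules, by 3.8 kcal/mol.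

Next in line is a level that differs in both parts of its name, with a barrier in electronic energy above the separated molecules at M06-2X/def2-TZVP//B3LYP-D3(BJ)/def2-SVP in the gas phase that comes to 97.6 kcal/mol. As for its shift, in electronic energy in the gas phase, the change from B3LYP-D3(BJ)/def2-SVP to M06-2X/def2-TZVP//B3LYP-D3(BJ)/def2-SVP raises the barrier, counted from the separated molecules, by 10.9 kcal/mol.

One level remains, and the single point there shows a barrier in electronic energy above the separated molecules at ωB97M-V/def2-TZVP//B3LYP-D3(BJ)/def2-SVP in the gas phase that comes to 92.4 kcal/mol. Set beside the geometry's own level, in electronic energy in the gas phase, the change from B3LYP-D3(BJ)/def2-SVP to ωB97M-V/def2-TZVP//B3LYP-D3(BJ)/def2-SVP raises the barrier, counted from the separated molecules, by 5.8 kcal/mol.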